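Start at the reactant end of the path, where nothing has begun to change, and write the whole step down: `C[B:1](C)[CH2:3]/[CH:8]=[CH:7]\c1ccc(Cl)cc1>>C[B:1](C)[C@@H:7](c1ccc(Cl)cc1)[CH:8]=[CH2:3]`.

The step drawn here, read from left to right, is a 1,3-borotropic shift of an allylboron compound.

The molecule at this end of the path is `C[B:1](C)[CH2:3]/[CH:8]=[CH:7]\c1ccc(Cl)cc1`, and I read it from the boron outward. B1 is a neutral, three-coordinate boron. It carries two methyl groups and one methylene carbon, C3. C3 has two hydrogens and no other substituent, and it is bonded to C8. C8 carries one hydrogen and is joined by a double bond to C7. C7 carries one hydrogen and a para-chlorophenyl group, which places the alkene directly on the aromatic ring. As drawn, C3 and the aryl group are cis across that double bond. The chlorine stands on the ring carbon opposite the point of attachment, and it is not one of the reacting atoms.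

The molecule at the other end is `[CH2:3]=[CH:8][C@@H:7]([B:1](C)C)c1ccc(Cl)cc1`, an isomer of the reactant. Boron has moved from one end of the three-carbon unit to the other. Four atoms take part: B1, C3, C8 and C7. B1-C7 forms, and B1-C3 breaks. C3-C8 rises to a double bond, and C8-C7 drops to a single bond. No bond to hydrogen changes, and no bond to the chlorine or within the aromatic ring appears among the bonds that change. The two methyl groups stay on B1, and boron is three-coordinate in both structures.

The carbon that receives the boron is therefore the one that bears the aryl group, while the carbon that gives it up bears two hydrogens. In the product, C7 holds four different groups: the boron, the aryl group, a hydrogen and a vinyl group made of C8 and C3. It is a stereocentre, and its configuration is drawn. C3 is now a terminal methylene, and C7 stands between the alkene and the aromatic ring.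

A bond's progress is the share made of its change in Wiberg bond order from end to end of the path; the energies, electronic, in the gas phase, at B3LYP-D3(BJ)/def2-SVP, count from the minimum at the reactant end of the path.

This step's barrier is 16.2 kcal/mol and its reaction energy +4.9 kcal/mol.

At the saddle point B1-C7 measures 1.83 Å (bond order 0.57) and B1-C3 measures 1.88 Å (bond order 0.53).

54%: so far, on the mean, the two forming and breaking bonds have come at the saddle point; over 135 steps of the class, computed alike, the median is 54%, and the middle eight tenths run from 49% to 59%: this step lies inside that span.

Of these steps the half with a reaction energy of +4.5 kcal/mol or under has its saddle points at a median of 52%, the other half at 54%: 2 points apart, the less uphill half the less far along, but step by step the tie is weak (a correlation of +0.49 between reaction energy and progress; under +0.50): in this class the two halves do not part clearly; this step is of the more uphill half.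

Beside two other classes computed alike, from the most downhill on, each with its median reaction energy and the median of how far the bonds have come at its saddle points: a 1,3-dipolar cycloaddition of a nitrile imine to an alkene, 281 steps: -56.1 kcal/mol, 23%; a transfer of two hydrogens from formic acid to a carbonyl group, drawn as one step, 131 steps: -17.1 kcal/mol, 42%; this step's class, 135 steps: +4.5 kcal/mol, 54%.

In this step's class the bonds have come within 5 points of the class's median in eight of ten or more of the steps: so much to allow for on a next step of the class.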